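Here is the step as drawn: `C(CCCC)OC(Nc1ncnn2c1ccc2[C@]1([C@@H]([C@H:5]([O:4][C:9](=[O:7])C)[C@H:2](O1)CO)O)C#N)=O>>C([C@@]1(c2ccc3n2ncnc3NC(OCCCCC)=O)O[C:2](CO)=[CH:5][C@H]1O)#N.[O:4]=[C:9](C)[OH:7]`. The reactant holds a five-membered ring with one oxygen in it. C2 is bonded to that ring oxygen, to a hydroxymethyl group and to H2. C5 is its neighbour in the ring and carries an acetate through O4, with C9 as the acetate's carbonyl carbon and O7 as its carbonyl oxygen. The other ring neighbour of C5 bears a hydroxyl group.

As drawn, the step is a loss of acetic acid from an acetate.

Which bonds have to change? C5-O4 breaks, C2-H2 breaks, and O7-H2 forms. C9-O7 falls to a single bond, O4-C9 becomes double, and C2-C5 becomes double. In the products, the former H2 sits on O7, and O4 is the carbonyl oxygen of the acid.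

How long are the three bonds at the saddle point? The reference for the two bonds that break is C5-O4 at 1.44 Å at the start of the path and C2-H2 at 1.09 Å in the path's first minimum. The reference for the bond that forms is O7-H2 at 0.98 Å at the product end. Against these, the calculation gives O7-H2 measuring 1.29 Å and C5-O4 at 2.03 Å and C2-H2 at 1.34 Å at the transition state.

How much bonding do these stretched contacts carry? Here Wiberg bond orders stem from GFN2-xTB. The three bonds of the drawn list show a C5-O4 bond order of 0.28 at the saddle point, a C2-H2 bond order of 0.42 and an O7-H2 bond order of 0.39.

And what of the two carbon-oxygen bonds inside the acetate? That part of the structure has a C9-O7 bond order of 1.42 and an O4-C9 bond order of 1.45. For the ring bond between the two carbons that lose their substituents, the answer is a C2-C5 bond order of 1.36.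

What does this arrangement cost in energy? For the energies, counting starts at the reactant-side minimum, in gas-phase electronic energy. Behind energies and coordinates stands a neural network potential, OrbMol v2. The potential aims to copy ωB97M-V in def2-TZVPD. Electronic energies were corrected by a small network taught on like steps at the potential's target DFT level. The climb comes out as a 55.7 kcal/mol barrier. The barrier is that of one initial conformer.

Where does the step finish in energy? Its balance is a 10.7 kcal/mol reaction energy, from the first minimum to the last, the products lying together as one complex. Zero-point energy is not part of the electronic energies, and a hydrogen moves in this step. The drawing leaves out a hydrogen bond from a hydroxyl hydrogen to O4, present at all three points.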